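`C[C@H:1]1[C:5](C2OCCO2)=[CH:6][CH2:7][S:9]1(=O)=O`

A methyl group sits on C1 and a dioxolane ring on the neighbouring C5 in the step `C[C@H:1]1[C:5](C2OCCO2)=[CH:6][CH2:7][S:9]1(=O)=O>>C/[CH:1]=[C:5](/C1OCCO1)[CH:6]=[CH2:7].O=[S:9]=O`. C1 is a ring carbon bonded to the sulfur S9; it also carries one hydrogen and is a stereocentre as drawn. C5 carries no hydrogen, and the dioxolane ring is joined to it through the one carbon that lies between that ring's two oxygens. C6 carries one hydrogen, C7 is a methylene group bonded to S9, and S9 holds two oxygen atoms.

What kind of ring holds these atoms? It has five members, four carbons and one sulfur, running S9, C1, C5, C6, C7 and back to S9. Its one carbon-carbon double bond lies between C5 and C6. Each carbon bonded to sulfur therefore stands next to one end of that double bond: C1 beside C5, C7 beside C6.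

What leaves the ring? C1-S9 breaks and C7-S9 breaks in the same step. S9 departs with its two oxygens as sulfur dioxide, `O=S=O`. Two bonds break and none forms as drawn.

What becomes of the four ring carbons? They stay joined as an open chain. C1-C5 rises to a double bond, C6-C7 rises to a double bond, and C5-C6 drops to a single bond. The product is the diene `[CH2:7]=[CH:6]/[C:5](=[CH:1]\C)C1OCCO1`, with the methyl group still on C1, the dioxolane ring still on C5, and C7 as a terminal methylene group. The dioxolane ring has no bond on the list of changes.

How high is the saddle point between the sulfur ring and these two products?

Energies are electronic, at B3LYP-D3(BJ)/def2-SVP; the barrier is counted from the minimum at the reactant end of the path; each number in a solvent rests on single points at the gas-phase geometries and is set against the gas phase; 0.5 kcal/mol or less counts as about the same. The calculation finds a barrier of 20.6 kcal/mol in the gas phase.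

With the conductor-like model, acetonitrile raises the barrier by 2.8 kcal/mol; toluene raises it by 1.6 kcal/mol. With SMD, acetonitrile raises the barrier by 2.7 kcal/mol; toluene raises it by 1.4 kcal/mol. The conductor-like model and SMD lie within 0.5 kcal/mol of each other in the barrier, for each solvent.

Charges are IAO charges. The labelled atoms are the ring atoms as drawn, C1, C5, C6, C7 and S9, where C1-S9 and C7-S9 break, C1-C5 and C6-C7 rise to double bonds, and C5-C6 drops to a single bond. The labelled atoms bear 0.65 e less charge, whatever its sign, at the transition state than at the reactant end of the path. Of every 100 steps computed alike whose labelled atoms bear over 0.10 e less charge, signs aside, at the transition state, acetonitrile in the conductor-like model lowers the barrier in 31, leaves it about the same in 36 and raises it in 33: this step is one of the 33 with the higher barrier; in SMD acetonitrile raises this step's barrier. With the geometries unchanged, a better level, ωB97M-V/def2-TZVP, gives this step a gas-phase barrier of 36.6 kcal/mol.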